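Here is today's case, and you get the drawing before anything else: `C[C:6]1=[CH:1][CH2:3][C:11](c2cccc(F)c2)=[CH:10][CH2:8]1>>C[c:6]1[cH:1][cH:3][c:11](-c2cccc(F)c2)[cH:10][cH:8]1.[H][H]`. The step drawn here, read from left to right, is a loss of dihydrogen from a cyclohexa-1,4-diene to an arene.

On seeing these structures the forecaster thought that H3 and H8 would leave the ring as a pair. What can you read off the drawing yourself? The ring has six atoms: C6, C1, C3, C11, C10 and C8. C3 and C8 stand opposite each other in that ring. H3-C3 and C8-H8 break, and H3-H8 forms. The methyl group stands on C6 and the fluorophenyl group on C11.

How much should such a step cost? The forecaster argued that both groups were too remote from the reacting carbons to shift the barrier by much. It reasoned that aryl conjugation would trim the barrier of the parent ring slightly. The forecaster thought the cost lay in two carbon-hydrogen bonds, which would have to be largely broken before the new bond and the ring could pay anything back; it mistook the two for strong ones, but they are doubly allylic and so weak for carbon-hydrogen bonds.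

And the saddle point? The two carbon-hydrogen bonds should be clearly stretched there. The hydrogen-hydrogen contact should be well beyond its final length and yet clearly formed. The forecaster concluded that breaking and forming would balance, so that the saddle point should be central.

Now you turn to the calculation. Energies are given in electronic energy at B3LYP-D3(BJ)/def2-SVP in the gas phase, unless something else is named, and a barrier is counted from the reactant at its lowest located minimum. How high is the climb? Recomputing the energy on the same structures gives a 49.0 kcal/mol barrier in electronic energy above the reactant at its lowest located minimum at B3LYP-D3(BJ)/6-31G(d)//B3LYP-D3(BJ)/def2-SVP in the gas phase. A second recomputation comes to a 51.0 kcal/mol barrier in electronic energy above the reactant at its lowest located minimum at M06-2X/def2-TZVP//B3LYP-D3(BJ)/def2-SVP in the gas phase. A third comes to a 50.1 kcal/mol barrier in electronic energy above the reactant at its lowest located minimum at ωB97M-V/def2-TZVP//B3LYP-D3(BJ)/def2-SVP in the gas phase. The calculation that produced those structures gives a 46.5 kcal/mol barrier in electronic energy above the reactant at its lowest located minimum at B3LYP-D3(BJ)/def2-SVP in the gas phase. The blind forecast of 42.0 kcal/mol for the barrier in electronic energy above the reactant at its lowest located minimum at B3LYP-D3(BJ)/def2-SVP in the gas phase was 4.5 kcal/mol too low.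

Does a surrounding medium move that climb? Going from the gas phase to the SMD (solvation model based on density) continuum model of acetonitrile at B3LYP-D3(BJ)/def2-SVP, in electronic energy, moves the barrier, counted from the reactant at its lowest located minimum, by 0.0 kcal/mol, which counts as about the same. Going from the gas phase to the SMD (solvation model based on density) continuum model of toluene at B3LYP-D3(BJ)/def2-SVP, in electronic energy, moves the barrier, counted from the reactant at its lowest located minimum, by 0.1 kcal/mol, which counts as about the same. What about the balance of the two sides? Here the calculation lands on a -0.3 kcal/mol reaction energy in electronic energy between the separate, relaxed molecules of the two sides at B3LYP-D3(BJ)/def2-SVP in the gas phase.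

Now for the geometry. Start with the ring you began with, which has H3-C3 at 1.11 Å at the reactant end of the path and C8-H8 at 1.11 Å. Where do the two hydrogens stand at the top of the climb? The optimised saddle point has H3-H8 at 1.03 Å at the transition state. The forecast of 1.05 Å for H3-H8 was 0.02 Å too long, which counts as a hit. Across the ring you find C8-H8 at 1.51 Å. The forecast of 1.40 Å for C8-H8 was 0.11 Å too short. And its partner on C3? H3-C3 at the transition state, 1.50 Å, and C8-H8, 1.51 Å, are about the same.

How far have the bonds come? You need one note on the measure: bond orders are Wiberg bond orders in the IAO basis and charges are IAO charges. The saddle point has H3-H8 with a bond order of 0.43 at the transition state, beside H3-C3 with a bond order of 0.46 and C8-H8 with a bond order of 0.46. Around the ring, the bonds drawn double in the reactant have C1-C6 with a bond order of 1.67 and C10-C11 with a bond order of 1.62. On the side of C3 stand C3-C1 with a bond order of 1.19 and C3-C11 with a bond order of 1.16. On the side of C8 stand C6-C8 with a bond order of 1.16 and C8-C10 with a bond order of 1.21.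

What do the leaving hydrogens carry? The calculation assigns H3 with a charge of 0.13 e at the reactant end of the path and H3 with a charge of 0.03 e at the transition state. Their carbon C3 goes with C3 with a charge of -0.24 e at the reactant end of the path and C3 with a charge of -0.15 e at the transition state.

Now put the progress of each bond on the board. H3-H8 stands at 42% of its change in bond order. H3-C3 stands at 50% of its change in bond order. C8-H8 stands at 51% of its change in bond order. At the transition state, C8-H8 and H3-C3 are about equally far along, and along the path C8-H8 and H3-C3 change together. The three forming and breaking bonds have made 48% of their change in bond order on average at the transition state, and the saddle point comes with a synchronicity of 0.95 at the transition state. The path runs in one stage. The blind forecast that the transition state would be central holds: the saddle point is central.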